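The question asks how the cyanate `[N:6]#[C:8][O:7][CH2:4]/[CH:9]=[CH:1]\c1ccccc1` becomes the isocyanate `C=C[C@@H](N=C=O)c1ccccc1`: which bonds change, in what sequence, and over what barrier.

C1 carries the phenyl ring and is double-bonded to C9. C9 is joined to the methylene carbon C4, and C4 stands cis to the phenyl ring across that double bond. C4 carries O7, which belongs to the cyanate group: C8 is bonded to O7 and triple-bonded to N6. In the product, N6 sits on C1, C8 is double-bonded to both N6 and O7, and C9 and C4 make up a terminal vinyl group. So N6-C1 forms and O7-C4 breaks. C8-O7 rises to a double bond, C4-C9 rises to a double bond, and C9-C1 drops to a single bond. N6-C8 is drawn triple in the reactant and double in the product. The reacting atoms form a ring of six atoms at the transition state.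

From the structures the forecaster expected one transition state and no intermediate, since nothing charged should need to be generated and all six atoms should move in one loop. The forecaster reasoned that the phenyl ring would lose its conjugation with the alkene, and that this would slightly raise the barrier. It argued that the same ring would offset this by stabilizing partial positive character at C1. It reasoned that the favourable isocyanate product and the oxygen as a good leaving group would ease the step. The forecaster expected O7-C4 to lengthen ahead of the forming N6-C1, since the cyanate carbon-oxygen bond should be weak and polarized. It reasoned that the nitrogen could afford to lag on its way to the phenyl-stabilized carbon. The isocyanate was expected to be much more stable than the cyanate, so the step should be strongly downhill. The transition state should then sit early, closer to the reactant than to the isocyanate.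

The calculation follows the path from the reactant end to the product end. Unless something else is named, an energy here is an electronic energy at B3LYP-D3(BJ)/def2-SVP in the gas phase, and a barrier is counted from the minimum at the reactant end of the path. Bond orders are Wiberg bond orders in the IAO basis. The two bonds to watch are the one that forms and the one that breaks. On the calculated path, 3% into the stretch of the path in which the bonds change, the electronic energy at B3LYP-D3(BJ)/def2-SVP in the gas phase stands at 6.7 kcal/mol above the minimum at the reactant end of the path; N6-C1 is 2.84 Å long (bond order 0.02), O7-C4 is 1.58 Å long (0.75).

How high is the saddle point? The climb comes out as a barrier of 13.6 kcal/mol in electronic energy above the minimum at the reactant end of the path at B3LYP-D3(BJ)/def2-SVP in the gas phase, beside a barrier of 18.5 kcal/mol in electronic energy above the minimum at the reactant end of the path at ωB97M-V/def2-TZVP//B3LYP-D3(BJ)/def2-SVP in the gas phase. On the height of the barrier, the blind forecast of 24.0 kcal/mol for the barrier in electronic energy above the minimum at the reactant end of the path at B3LYP-D3(BJ)/def2-SVP in the gas phase lies 10.4 kcal/mol over the calculated value.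

Where does the transition state lie? The transition state comes at 29% of the stretch of the path in which the bonds change. The blind forecast that the transition state would be early holds: judged by how far the bond changes have come, the transition state is early.

And do the bonds change together or one after the other? O7-C4 reaches half of its change at 23% of the stretch of the path in which the bonds change, and N6-C1 reaches half of its change at 65% of that stretch. At the transition state, N6-C1 is less advanced than O7-C4. The blind forecast that O7-C4 would change before N6-C1 along the path holds: along the path N6-C1 lags behind O7-C4. As for the shape of the path, the forecast that the path would run in one stage holds: along the path the bonds change in one stage.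

The product end of the path brings the same two bonds back into view. There, 98% into the stretch of the path in which the bonds change, the electronic energy at B3LYP-D3(BJ)/def2-SVP in the gas phase stands at 15.0 kcal/mol below the minimum at the reactant end of the path; N6-C1 is 1.52 Å long (bond order 0.88), O7-C4 is 2.85 Å long (0.01).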